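Student: If someone sees only the drawn structures of this step, how close can a forecast of its barrier and its saddle point come to what the calculation gives?

A good case to test that on. What the forecaster could see was the two reactants, `C[CH:3](C)C[CH3:8]` and `[H]/[N:7]=[N:5]/N`, the two products, `C[C:3]1(C)C[CH2:8]1` and `N[NH:5][NH2:7]`, and the list of bonds that change. What it could not see was any number of the calculation. The structures can be read by anyone. C3 is the carbon of the alkane that bears two methyl groups and the hydrogen H3. C8 is the methyl carbon at the other side of one methylene group, and it bears H8. In the product C3-C8 forms, and it closes a ring of three carbons. C3-H3 breaks and C8-H8 breaks. On the nitrogen partner N5-H3 forms and N7-H8 forms, and N5-N7 drops to a single bond. N5 is the nitrogen that carries the amino group. At the saddle point the reacting atoms form a ring of six atoms.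

Now the reasoning. The forecaster reasoned that two carbon-hydrogen bonds and the nitrogen-nitrogen pi bond had to be paid for. It thought the return would be poor, since the new carbon-carbon bond would sit in a three-membered ring and the neighbouring nitrogen lone pairs of the product would repel one another. The forecaster judged that the methyl groups on C3 and the amino group on N5 would give some help. The forecaster expected a further cost for the barrier from drawing C3 and C8 near each other while the hydrogens were only partly handed over. With the products expected above the reactants, the forecaster concluded that the transition state should look like the products and be late. It expected the carbon-hydrogen bonds to be largely broken there and the nitrogen-hydrogen bonds largely made. For C3-H3 it therefore guessed a stretched length and for N5-H3 a short one.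

Bond orders (Wiberg, IAO basis) and IAO charges are ours, at B3LYP-D3(BJ)/def2-SVP on the geometries of the RGD1 data set. The saddle point and the energies are that set's own: electronic energies at B3LYP-D3/TZVP in the gas phase, each side as the set optimised it, each molecule on its own. The set assigned the saddle point to this reaction with a trained classifier, and it reports no path followed from it at a DFT level.

Take the geometry of the saddle point to begin with, and in it the hydrogen on the tertiary carbon. The optimised structure has a C3-H3 distance of 1.50 Å at the transition state. On that length, the forecast of 1.50 Å for C3-H3 was exactly right, which counts as a hit. The same hydrogen is seen from the nitrogen side with an N5-H3 distance of 1.17 Å. The forecast of 1.20 Å for N5-H3 was 0.03 Å too long, which counts as a hit. The other hydrogen can be set beside it: C3-H3 at the transition state, 1.50 Å, is shorter than C8-H8, 1.63 Å, and N5-H3 at the transition state, 1.17 Å, is longer than N7-H8, 1.13 Å. The two carbons that close the ring show a C3-C8 distance of 2.25 Å at the transition state.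

Next the bond orders, which tell how far each bond has changed in this one picture. For the hydrogen H3, C3-H3 has made 68% of its change in bond order, and N5-H3 has made 67% of its change in bond order. For H8, C8-H8 has made 72% of its change in bond order, and N7-H8 has made 72% of its change in bond order. The carbon-carbon bond stands apart: C3-C8 has made 36% of its change in bond order. The nitrogen pair has an N5-N7 bond order of 1.17. Over all of them, on average the several forming and breaking bonds stand at 63% of their change in bond order. As to where the saddle point stands between the two sides, the blind forecast that the transition state would be late holds: this is a late transition state.

That leaves the energies. The two sides differ by a reaction energy that comes to 21.8 kcal/mol. For the back reaction the data set has a reverse barrier of 63.2 kcal/mol above the separate products. In the forward direction the calculation finds a barrier above the separate reactants that comes to 85.0 kcal/mol. Here the blind forecast of 65.0 kcal/mol for the barrier was 20.0 kcal/mol too low. A second calculation, at the more reliable ωB97M-V/def2-TZVP//B3LYP-D3(BJ)/def2-SVP and with each molecule at its lowest located minimum, gives this step a forward barrier of 99.6 kcal/mol.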